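`[CH2:3]=[N+:8]=[N-:7].CN(c1ccccc1)[C:5]#[N:1]`

The ring of atoms in which the bonds change takes in C3, N8 and N7 of one molecule and C5 and N1 of the other, in the step `[CH2:3]=[N+:8]=[N-:7].CN(c1ccccc1)[C:5]#[N:1]>>CN(c1ccccc1)[C:5]1=[N:1][N:7]=[N:8][CH2:3]1`.

The step drawn here, read from left to right, is a 1,3-dipolar cycloaddition of a diazo compound to a cyano group.

On the left stand two separate molecules. The first is the diazo compound, a chain of three atoms with C3 as its methylene end, N8 in the middle with a formal positive charge, and N7 at the other end with a formal negative charge. The second holds the cyano group, in which C5 is triple-bonded to N1. At C3 sit two hydrogens; at C5 sits an amine nitrogen that bears a methyl group and a phenyl ring. On the right stands one molecule, built around a five-membered ring and carrying no formal charges. Two bonds are new on this side: C3-C5 joins the methylene carbon to the cyano carbon, and N7-N1 joins the end nitrogen of the diazo chain to the cyano nitrogen. In the drawing, no bond between two atoms is gone altogether. C3-N8, a double bond on the left, drops to a single bond. C5-N1, a triple bond on the left, is a double bond on the right. The formal charges on N8 and N7 are gone.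

A single level serves throughout, B3LYP-D3(BJ)/def2-SVP in the gas phase, for geometries and harmonic frequencies too; both reaction energies are differences between the separate, relaxed molecules of the two sides, product side less reactant side; the class is one in which two molecules become one. For this step the calculation gives a reaction energy of -21.4 kcal/mol in electronic energy and of -16.8 kcal/mol with zero-point energy: its correction is +4.6 kcal/mol. Every vibration keeps some energy even at absolute zero, its zero-point energy; two molecules end as one, so free motion has turned into further vibrations, and the product side holds more zero-point energy. Class aside, over 22,029 computed steps in which two molecules become one, none larger than 28 non-hydrogen atoms, the median of the corrections is +4.5 kcal/mol and four in five fall between +3.4 kcal/mol and +5.6 kcal/mol; for a similar step of a class not counted here: add 4.5 kcal/mol to its electronic reaction energy; margin 1.1 kcal/mol. That count is mostly of cycloadditions, though, and a whole class of any kind can lie outside its margin. In this one class 63 steps are counted: median correction +4.0 kcal/mol, four fifths of them between +3.2 kcal/mol and +4.6 kcal/mol; this step lies at the upper end of that range. With the class known, add 4.0 kcal/mol to a further step's electronic reaction energy to get the one with zero-point energy, with a margin of 0.8 kcal/mol, that range's farthest reach from its median; it is the correction's spread that the margin measures: how accurate the reaction energy is at this level is another matter. For this step the count of molecules alone leads to -16.9 kcal/mol, the calculation to -16.8 kcal/mol: a gap of 0.1 kcal/mol, inside the count's margin of 1.1 kcal/mol. The class's rule, worked likewise: -21.4 kcal/mol plus 4.0 kcal/mol gives -17.4 kcal/mol, 0.6 kcal/mol from the computed -16.8 kcal/mol, inside the class's margin of 0.8 kcal/mol; on this step the rule by the count of molecules is the closer of the two.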